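`O=[N+]([O-])c1ccc(/[N:2]=[CH:8]/[CH:5]=[N+:7]=[N-:6])cc1`

Is N2-N6 the one bond you have to make, and does any bond have to break, in `O=[N+]([O-])c1ccc(/[N:2]=[CH:8]/[CH:5]=[N+:7]=[N-:6])cc1>>O=[N+]([O-])c1ccc(-[n:2]2[n:6][n:7][cH:5][cH:8]2)cc1`? As drawn, from left to right, this step is a ring closure of an alpha-diazoimine to a 1,2,3-triazole. Yes, N2-N6 is the one new bond, and no bond breaks. What do you see in the reactant? A chain of five atoms: N2, C8, C5, N7 and N6. N2 is the imine nitrogen: it carries a phenyl ring with a nitro group para to it and is double-bonded to C8. C8 bears one hydrogen and is joined by a single bond to C5, the diazo carbon, which also bears one hydrogen. N7 is the central diazo nitrogen, with a formal positive charge, and N6 is the terminal nitrogen, with a formal negative charge. What is new in the product? N2-N6 closes a five-membered ring of N2, N6, N7, C5 and C8, and the ring carries no formal charge. Written with alternating bonds, N2-C8 and C5-N7 drop to single bonds and C8-C5 rises to a double bond. N2 now bears the nitrophenyl group and two ring neighbours, and N6 is bonded to N2 and N7. The geometries come from B3LYP-D3(BJ)/def2-SVP; the barriers, electronic energies in the gas phase, count from the minimum at the reactant end of the path. This step's barrier is 12.4 kcal/mol at M06-2X/def2-TZVP and 10.1 kcal/mol at ωB97M-V/def2-TZVP: it moves by -2.3 kcal/mol. Among the 35 steps of its class computed alike the median move is -2.2 kcal/mol; between -2.4 kcal/mol and -2.2 kcal/mol lie eight of ten: this step lies inside that span. The barrier at ωB97M-V/def2-TZVP of a next step computed alike is estimated by its barrier at M06-2X/def2-TZVP with the class's median added, give or take 0.2 kcal/mol: of the steps counted, eight of ten or more bear that out. If nothing is added, this step's barrier at M06-2X/def2-TZVP is 2.3 kcal/mol off the one at ωB97M-V/def2-TZVP; adding the median gives 10.2 kcal/mol and leaves 0.1 kcal/mol: within the allowance. This step is itself among the 35 steps counted.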